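Let us put up the bonds that have to be made and changed, along with the scheme that holds them: `FC(F)(F)[C:3]#[N+:9][S-:4].C1C[C:5](=[O:6])CCO1>>FC(F)(F)[C:3]1=[N:9][S:4][O:6][C:5]12CCOCC2`. C3-C5 is a new bond, and S4-O6 is a new bond. C5-O6 drops to a single bond, and C3-N9 goes from the triple bond drawn on the left to the double bond drawn on the right. In the left partner, C3 carries the trifluoromethyl group, N9 bears the formal positive charge and S4 bears the formal negative charge. The right partner is a ketone in a six-membered ring that also holds an ether oxygen. In that partner, C5 is the carbonyl carbon and O6 is the carbonyl oxygen. The drawn product has a five-membered ring, spiro-joined to that six-membered ring. Walking round the new ring we meet C3, N9, S4, O6 and C5, and C5 closes back onto C3. The trifluoromethyl group and the ether oxygen stand outside the drawn bond changes.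

The step drawn here, read from left to right, is a 1,3-dipolar cycloaddition of a nitrile sulfide to a carbonyl group. This way round is computed here as a rival to the other one; whether partners of these two kinds take it in an experiment is not said here.

We have a carbon end and a sulfur end on one side, and the two atoms of a carbonyl group on the other. What we want from the calculation is a set of distances, a place on the path, a height and a measure of bond change. For the energies on the board, unless something else is named, an energy here is an electronic energy at B3LYP-D3(BJ)/def2-SVP in the gas phase, and a barrier is counted from the complex of the two partners. For the bonds, bond orders are Wiberg bond orders in the IAO basis and charges are IAO charges.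

Now we walk the path from the reactant end toward the product end, keeping our eyes on the pairs C3 with C5 and S4 with O6. How long are C3-C5 and S4-O6 at the near end of the stretch? 1% into the stretch of the path in which the bonds change, the electronic energy at B3LYP-D3(BJ)/def2-SVP in the gas phase stands at 11.3 kcal/mol above the complex of the two partners; C3-C5 is 2.54 Å long (bond order 0.06), S4-O6 is 2.80 Å long (0.04).

Where does the transition state lie? The transition state lies at 47% of the stretch of the path in which the bonds change.

How high is that saddle point? The climb comes out as a barrier of 20.0 kcal/mol in electronic energy above the complex of the two partners at B3LYP-D3(BJ)/def2-SVP in the gas phase. Beside it stands a barrier of 21.9 kcal/mol in electronic energy above the complex of the two partners at ωB97M-V/def2-TZVP//B3LYP-D3(BJ)/def2-SVP in the gas phase.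

How far have the two forming bonds come at the transition state? The two forming bonds have made 36% of their change in bond order at the transition state, on average: by that measure (under 40% early, over 60% late) it is early; where it lies on the way, in per cent of the stretch, is another measure. Along the path the bonds change in one stage.

How long are C3-C5 and S4-O6 just beyond the saddle point, and what are their bond orders there? 50% into the stretch of the path in which the bonds change, the electronic energy at B3LYP-D3(BJ)/def2-SVP in the gas phase stands at 19.7 kcal/mol above the complex of the two partners; C3-C5 is 1.98 Å long (bond order 0.46), S4-O6 is 2.43 Å long (0.29).

The point at 50% of that stretch is not the path's end: its energy stands 35.8 kcal/mol above the minimum at the product end of the path. For the whole step the calculation gives a reaction energy in electronic energy between the minima at the two ends of the path at B3LYP-D3(BJ)/def2-SVP in the gas phase that comes to -16.1 kcal/mol. This step's reaction energy is better taken from ωB97M-V/def2-TZVP, which on the same geometries gives -29.8 kcal/mol.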